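Question: for the ring closure between `C=CC[N+](=C)[O-]` and `CC#CC(F)(F)F`, say which bonds change, where on the path the transition state lies, and how high the barrier is.

Start with the groups on the reacting atoms, labelled as in `C=CC[N+:4](=[CH2:6])[O-:3].C[C:7]#[C:5]C(F)(F)F>>C=CC[N:4]1[CH2:6][C:7](C)=[C:5](C(F)(F)F)[O:3]1`. In `C=CC[N+:4](=[CH2:6])[O-:3]` the nitrogen N4 carries a formal positive charge and three neighbours: the allyl group, the oxygen O3 with its formal negative charge, and the methylene carbon C6, to which it is drawn with a double bond. C6 bears only hydrogens. In `C[C:7]#[C:5]C(F)(F)F` the triple bond joins C7 and C5; C7 bears a methyl group and C5 bears the trifluoromethyl group. The carbon-carbon double bond of the allyl group is drawn unchanged on both sides of the arrow and takes no part.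

The product `C=CC[N:4]1[CH2:6][C:7](C)=[C:5](C(F)(F)F)[O:3]1` is a ring of five members. Two bonds form: C6-C7 is a new bond between the methylene carbon and the carbon with the methyl group, and O3-C5 is a new bond between the oxygen and the carbon with the trifluoromethyl group. C6-N4 drops to a single bond. The triple bond between C7 and C5 is drawn as a double bond in the product. The formal charges on N4 and O3 are gone. At the transition state the reacting atoms form a ring of five atoms.

Three things remain open. How many stages does the path have? Where in the stretch of bond change does the transition state come? How high is the barrier?

Two conventions come before the numbers. For the bonds, bond orders are Wiberg bond orders in the IAO basis and charges are IAO charges. For the energies, barriers are counted from the complex of the two partners; unless something else is named they are given in electronic energy, in the gas phase, at B3LYP-D3(BJ)/def2-SVP.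

On the number of stages, the path has a single stage.

Now walk the path from the reactant end and look at the two contacts that become bonds. 23% into the stretch of the path in which the bonds change, the electronic energy at B3LYP-D3(BJ)/def2-SVP in the gas phase stands at 9.5 kcal/mol above the complex of the two partners; C6-C7 is 2.47 Å long (bond order 0.14), O3-C5 is 2.28 Å long (0.14).

The next thing to locate is the top of the profile. In the calculation, the transition state comes at 42% of the stretch of the path in which the bonds change, and judged by how far the bond changes have come, the transition state is early. How far along does each new bond get to the middle of its change? C6-C7 reaches half of its change at 53% of the stretch of the path in which the bonds change. O3-C5 reaches half of its change at 60% of that stretch.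

Beyond the top, look at the same two bonds once more, and at the sign of the energy. 75% into the stretch of the path in which the bonds change, the electronic energy at B3LYP-D3(BJ)/def2-SVP in the gas phase stands at 6.1 kcal/mol below the complex of the two partners; C6-C7 is 1.74 Å long (bond order 0.82), O3-C5 is 1.78 Å long (0.71).

What remains is the height of the top. The path's own level yields a barrier of 12.3 kcal/mol in electronic energy above the complex of the two partners at B3LYP-D3(BJ)/def2-SVP in the gas phase. A single-point energy on the same geometries yields a barrier of 15.4 kcal/mol in electronic energy above the complex of the two partners at ωB97M-V/def2-TZVP//B3LYP-D3(BJ)/def2-SVP in the gas phase.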